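`[O:5]=[C:1]([c:3]1cc(N2C(CCC2=O)=O)ccc1)[NH:7][c:6]1[cH:2][nH]c([nH]c1=O)=O`

Next to the moving part sit a benzene ring, joined through C3 to the carbonyl carbon C1, and a uracil ring, joined through C6 to the amide nitrogen N7, which also carries H7. A succinimide ring hangs on the far side of the benzene ring, and the whole molecule is this: `[O:5]=[C:1]([c:3]1cc(N2C(CCC2=O)=O)ccc1)[NH:7][c:6]1[cH:2][nH]c([nH]c1=O)=O` The moving part is C1-N7. The motion is a rotation around the carbon-nitrogen bond in an N-aryl amide. What does that turn cost from the starting form, and where does it end? The neural network potential OrbMol v2 produced both geometries and energies.

A blind forecast came first; it saw a note on the starting form, the drawing and the kind of step, and no number. The forecaster read the form at the outset as the less favoured cis amide, with H7 on the side of O5 and the uracil ring pressing against the benzene ring, which forced one or both rings out of plane at a cost in conjugation. It took the form at the finish as the ordinary trans amide and gave it a further gain: H7 could still lean toward the neighbouring ring carbonyl, while O5 could reach the polarised hydrogen on C2 and lock a flat, conjugated arrangement. For the barrier it reasoned that rotation breaks the overlap of the nitrogen lone pair with the carbonyl, an overlap already weakened by leakage into the electron-poor uracil ring and by the benzoyl conjugation. It estimated the climb from the stable trans side first, then subtracted the energy gap, as the cis form begins that much higher up. At the top it pictured N7 pyramidalising and C1-N7 losing its partial double-bond character, until the bond resembled a single bond to an amine-like nitrogen.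

The zero is the starting form, with gas-phase electronic energy. The computation yields a barrier of 12.6 kcal/mol. The barrier is that of one initial conformer. The end lies 4.4 kcal/mol below the start, which leaves a barrier of 17.0 kcal/mol for the way back. The side of O5 is held by H7 at the outset and by C6 at the finish.

The torsions about the moving bond follow the turn, each read from O5 across C1. The torsion angle O5-C1-N7-H7 reads 67° at the top, against about 10° at the outset and about 175° at the finish. At the top the torsion O5-C1-N7-C6 comes to -55°; it is about -170° at the outset and about 0° at the finish. At the top both groups on N7 lean toward O5, one on each face of the carbonyl plane. Just one of the two ways over the top was followed.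

The bond itself and the atoms around it come next. C1-N7 runs from 1.37 Å through 1.45 Å at the top to 1.36 Å. The total of the bond angles around N7 reads about 335° at the top, against 360° at the outset and 360° at the finish. N7-C6 turns as well on the way: at the outset the departure from flat about N7-C6 is about 20°, at the top about 60°, at the finish about 5°. A turn about C1-C3 comes with the motion, and at the top C1-C3 measures 1.49 Å; it is 1.50 Å at the outset and 1.50 Å at the finish. OrbMol v2 imitates ωB97M-V/def2-TZVPD.

Set beside these results, the forecast stands as follows. The guess for the barrier, 12.5 kcal/mol, came out 0.1 kcal/mol too low. The guess for the end minus the start, -6.5 kcal/mol, lay 2.1 kcal/mol too low. On the axis at the transition state the forecaster said 1.44 Å, which is 0.01 Å too short.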